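Which groups sit on or next to the reacting atoms? The reaction as drawn is `Brc1cccc[c:5]1[N+:9]#[C-:8]>>Brc1cccc[c:5]1[C:8]#[N:9]`. On the left stands `[C-:8]#[N+:9][c:5]1ccccc1Br`, on the right `[N:9]#[C:8][c:5]1ccccc1Br`. In the reactant, C5 is a ring carbon that carries N9, and N9 is joined to C8 by a triple bond. The ring neighbour on one side of C5 carries bromine, and the ring neighbour on the other side carries hydrogen. N9 and C8 carry no further group.

As drawn, from left to right, this step is a rearrangement of an isocyanide to a nitrile.

What does the rest of the molecule look like? The ring has six carbon atoms: four carry hydrogen, one carries bromine and one carries the isocyano group. The ring is drawn alike on both sides of the arrow, and the bromine stands on the same carbon in both structures.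

Where are the formal charges? In the reactant, N9 is drawn with a positive formal charge and C8 with a negative one, and the molecule as a whole is neutral. In the product, no atom bears a formal charge.

Which bonds must change? In the reactant, C5 and C8 are not bonded to each other: N9 stands between them. C5-C8 forms. C5-N9 breaks. That makes one bond formed and one bond broken, and C5 stands at one end of each.

What becomes of the two atoms of the triple bond? They are joined by a triple bond on both sides of the arrow, but their places in the chain are exchanged. On the left, N9 has two neighbours and C8 has one. On the right, C8 has two neighbours, C5 and N9, and N9 has one.

What stands beside the new bond in the product? C5 keeps its two ring neighbours, so the carbon that carries bromine lies next to it on both sides of the arrow. The reactant has the isocyano group and the bromine on neighbouring ring carbons, and the product has the cyano group and the bromine on those same two carbons.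

Counted from the minimum at the reactant end of the path, the energies are electronic, at B3LYP-D3(BJ)/def2-SVP in the gas phase; how far a bond has come is measured by the share made of its change in Wiberg bond order from end to end of the path. The step has a barrier of 42.3 kcal/mol and a reaction energy of -19.2 kcal/mol. The saddle point in numbers: C5-C8 1.62 Å (bond order 0.70) and C5-N9 1.77 Å (bond order 0.46).

On the mean the two forming and breaking bonds have come 61% of their way at the saddle point; the 195 steps of its class computed alike show a median of 61%, eight of ten between 53% and 62%: this step lies at that median. From class to class: of the 87 classes computed alike, the third whose median reaction energies are the most downhill (-107.9 kcal/mol to -31.5 kcal/mol) has its classes' saddle points at a median of 27%, the middle third 39%, the third at the uphill end (-9.5 kcal/mol to +39.7 kcal/mol) 51%; this step's class, at -19.3 kcal/mol, is of the middle third; for related steps textbooks know this direction, the more downhill the earlier the saddle point, as the Hammond postulate. Within 8 points of the median of this step's class: there lie eight of ten or more of its steps, and so much a next step of the class has to allow for.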